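Which groups sit on or next to the reacting atoms of `Cc1ccc([C:8](=O)[O:1]/[CH:9]=[CH:7]\[CH:5]=[N:4]\C)cc1>>Cc1ccc([C:8](=O)[N:4](C)/[CH:5]=[CH:7]\[CH:9]=[O:1])cc1`? C8 is a carbonyl carbon. It bears its carbonyl oxygen, a benzene ring with a methyl group para to C8, and O1. O1 is the ester oxygen, and its other bond runs to C9. C9 carries one hydrogen and is double-bonded to C7, with O1 and C5 drawn on the same side of that double bond. C7 carries one hydrogen and is singly bonded to C5. C5 carries one hydrogen and is double-bonded to N4. N4 bears a methyl group, drawn opposite C7 across that double bond, and has no bond to C8 in the reactant.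

As drawn, from left to right, this step is a 1,5-shift of an acyl group from oxygen to nitrogen.

Which atoms lie between the two ends of the shift? O1, C9, C7, C5 and N4 form an unbranched chain of five atoms, with O1 at one end and N4 at the other.

Which bonds change? At C8, N4-C8 forms and O1-C8 breaks. Along the chain, C5-C7 rises to a double bond, C9-O1 rises to a double bond, N4-C5 drops to a single bond and C7-C9 drops to a single bond.

What is new in the product? C8 is now an amide carbonyl carbon, and N4 bears C8, its methyl group and C5. N4 and C9 are drawn on the same side of the new double bond between C5 and C7. C9 is now an aldehyde carbon, with O1 as its carbonyl oxygen.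

Gas phase, electronic energies, barriers from the reactant at its lowest located minimum; the geometries come from B3LYP-D3(BJ)/def2-SVP. 16.7 kcal/mol at M06-2X/def2-TZVP, 15.3 kcal/mol at ωB97M-V/def2-TZVP: this step's barrier moves by -1.4 kcal/mol between the two. That move has a median of -0.8 kcal/mol in its class (64 steps computed alike) and runs from -1.8 kcal/mol to -0.5 kcal/mol in eight of ten: this step lies inside that span. Add the class's median to a barrier at M06-2X/def2-TZVP: in eight of ten or more of these steps the sum lay within 1.0 kcal/mol of the barrier at ωB97M-V/def2-TZVP; on a next step of the class allow for as much. For this step the sum is 15.9 kcal/mol and the barrier at ωB97M-V/def2-TZVP 15.3 kcal/mol: 0.6 kcal/mol apart, within the allowance.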